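What could the forecaster see, and what stayed hidden? Visible were the drawn structures, the list of bonds that change and the questions asked. Hidden was every number of the calculation. The reactant is `[H]/N=[C:1](/[N:6]=[C:9](/C)[NH2:3])[CH:5](C)C`. The products are propane, `C[CH2:5]C`, and `[H]/[N:3]=[C:9](\C)[N:6]=[C:1]=N`. Reading the drawings side by side, H3 sits on N3 in the reactant and on C5 in propane. So N3-H3 breaks, C5-H3 forms, and C5-C1 breaks. The reacting atoms C5, C1, N6, C9, N3 and H3 form a ring of six atoms at the transition state.

How did the reasoning go from there? The forecaster reasoned that cleaving a carbon-carbon single bond in a cyclic hydrogen transfer is costly, and that the cumulated product offers little in return. It thought that the two methyl groups on C5 would ease the cost somewhat, and that the nitrogen lone pairs would polarise the ring and ease it further. The barrier was expected to be high but softened by these two effects. The forecaster argued that the carbon-carbon bond is the hardest one to break, so it expected C5-C1 to be much elongated at the saddle point. The hydrogen was expected to sit roughly between its two partners, which should leave the new bond to C5 stretched beyond an ordinary length. The forecaster judged the transition state to be central.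

The energies are electronic energies at B3LYP-D3/TZVP in the gas phase, each side as the set optimised it, each molecule on its own: the energies and the saddle point come from the RGD1 data set, which assigned the saddle point to this reaction with a trained classifier and reports no path followed from it at a DFT level. Ours are the bond orders (Wiberg, IAO basis) and the IAO charges, at B3LYP-D3(BJ)/def2-SVP on the set's geometries.

What has to be known about the geometry? The place of the hydrogen comes up at once. The optimised saddle point has C5-H3 at 1.51 Å at the transition state, with N3-H3 at 1.22 Å. The forecast of 1.45 Å for C5-H3 came out 0.06 Å too short, which counts as a hit. The next thing to know is the gap between the isopropyl carbon and the carbon it leaves. The same structure shows C5-C1 at 2.44 Å. On that distance, the forecast of 2.15 Å for C5-C1 came out 0.29 Å too short.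

Lengths alone say nothing on how much bonding is left, and for that the bond orders are needed. For the two breaking bonds, the bond order of C5-C1 at the transition state, 0.27, is smaller than that of N3-H3, 0.52. The forming bond carries a bond order of 0.34 for C5-H3 at the transition state. How far has each bond come, counted as a share of its own change? C5-C1 has made 71% of its change in bond order, while N3-H3 has made 43% of its change in bond order. For the remaining one, C5-H3 has made 36% of its change in bond order. Two of the pairs can be compared outright: at the transition state, C5-C1 is further along than C5-H3, and C5-C1 is further along than N3-H3 at the transition state. What of the three as a group? The three forming and breaking bonds have made 50% of their change in bond order on average at the transition state. As to where that places the saddle point, the blind forecast that the transition state would be central holds: this is a central transition state.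

Only the energies remain to be asked for. How do the two sides stand to each other? The calculation gives a 21.0 kcal/mol reaction energy. How high is the way back? The back reaction meets a reverse barrier of 46.4 kcal/mol above the separate products. And the forward climb, the figure on which the whole forecast was staked? The forward direction has a 67.3 kcal/mol barrier above the reactant. Against this number, the blind forecast of 47.0 kcal/mol for the barrier came out 20.3 kcal/mol too low.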